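What can be read off the drawing? The reaction is `C=C[N:4]=[N+:6]=[N-:2].C[C:5]#[C:3]c1ncco1>>C=C[n:4]1[n:6][n:2][c:3](-c2ncco2)[c:5]1C`. N4 carries a vinyl group and N2 is the terminal nitrogen of the azide `C=C[N:4]=[N+:6]=[N-:2]`. In the alkyne `C[C:5]#[C:3]c1ncco1`, C5 carries a methyl group and C3 carries an oxazol-2-yl ring. The bonds N4-C5 and N2-C3 form, and a triazole ring of five atoms closes. The other member starts from `C[C:5]#[C:3]CC(=O)OC`, with the same azide and the same methyl group on C5. Its one change is a (methoxycarbonyl)methyl group in place of the ring. That position is C3, directly on an atom of a forming bond.

What should such a change do? The forecaster reasoned that the saturated carbon would insulate the alkyne from the carbonyl of the ester group. It expected that alkyne to be a poor partner for the azide. The oxazol-2-yl ring, joined directly to the triple bond, was thought to withdraw electron density and lower the alkyne's accepting orbital. The forecaster concluded that the oxazol-2-yl member would have the lower barrier, and it guessed how wide the gap would be.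

Now the barriers. The setting, unless another is named: electronic energy, ωB97M-V/def2-TZVP//B3LYP-D3(BJ)/def2-SVP, the gas phase, with a barrier measured from the complex of the two partners. The blind forecast that the oxazol-2-yl member would have the lower barrier does not hold: the barrier in electronic energy above the complex of the two partners at ωB97M-V/def2-TZVP//B3LYP-D3(BJ)/def2-SVP in the gas phase for the oxazol-2-yl member, 26.4 kcal/mol, is higher than that for the (methoxycarbonyl)methyl member, 23.2 kcal/mol. On the width of the gap, the blind forecast of 2.5 kcal/mol for the gap by which the oxazol-2-yl member would lie below the other, both barriers taken in electronic energy above the complex of the two partners at ωB97M-V/def2-TZVP//B3LYP-D3(BJ)/def2-SVP in the gas phase, came out 5.7 kcal/mol too large. Stated from one member to the other, the barrier in electronic energy above the complex of the two partners at ωB97M-V/def2-TZVP//B3LYP-D3(BJ)/def2-SVP in the gas phase of the oxazol-2-yl member lies 3.2 kcal/mol above that of the (methoxycarbonyl)methyl member.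

What do the two saddle points look like, then? Lengths alone will not say how far each bond has come, and charges need defining. The charges are IAO charges and the bond orders are of Wiberg's kind, in the IAO basis, at B3LYP-D3(BJ)/def2-SVP. The transition state is early in both members.

The group stands on C3. The next bond to ask about is N2-C3. N2-C3 at the transition state of the oxazol-2-yl member, 2.20 Å, is longer than that bond at the transition state of the (methoxycarbonyl)methyl member, 2.15 Å. What about the bond at the other alkyne carbon? N4-C5 at the transition state of the oxazol-2-yl member, 2.22 Å, is shorter than that bond at the transition state of the (methoxycarbonyl)methyl member, 2.30 Å.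

How do the two distances compare inside each member? N4-C5 at the transition state of the (methoxycarbonyl)methyl member, 2.30 Å, is longer than N2-C3, 2.15 Å. N4-C5 at the transition state of the oxazol-2-yl member, 2.22 Å, and N2-C3, 2.20 Å, are about the same. And how far has each bond come? At the transition state of the (methoxycarbonyl)methyl member, N2-C3 and N4-C5 are about equally far along, and at the transition state of the oxazol-2-yl member, N2-C3 and N4-C5 are about equally far along.

What charge sits on the atom that bears the group? The charge on C3 at the transition state of the oxazol-2-yl member, -0.11 e, is more negative than that at the transition state of the (methoxycarbonyl)methyl member, -0.07 e. And on the nitrogen bonding to it? The charge on N2 at the transition state of the oxazol-2-yl member, -0.11 e, is more positive than that at the transition state of the (methoxycarbonyl)methyl member, -0.15 e. The other pair of atoms remains to be checked. The charge on C5 at the transition state of the (methoxycarbonyl)methyl member, 0.02 e, is more negative than that at the transition state of the oxazol-2-yl member, 0.05 e. The charge on N4 at the transition state of the (methoxycarbonyl)methyl member, -0.20 e, and that at the transition state of the oxazol-2-yl member, -0.18 e, are about the same.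

Where does the step end? The reaction energy in electronic energy between the minima at the two ends of the path at ωB97M-V/def2-TZVP//B3LYP-D3(BJ)/def2-SVP in the gas phase for the (methoxycarbonyl)methyl member, -69.6 kcal/mol, and that for the oxazol-2-yl member, -69.0 kcal/mol, are about the same.

Does the N4-C5 distance go along with the barrier in this pair?

In this pair the lower barrier in electronic energy above the complex of the two partners at ωB97M-V/def2-TZVP//B3LYP-D3(BJ)/def2-SVP in the gas phase goes with the longer N4-C5 distance at the transition state.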